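The ring of `C[N:7]1[CH:4]=[C:6](C2CCC2)[C:3](=O)[C:8]1=[O:9]` has five members. A methyl group stands on N7, C4 carries one hydrogen, and a cyclobutyl ring stands on C6. Two carbonyl carbons complete the ring: C3, bonded to C6, and C8, bonded to N7, with O9 on C8.

The step as drawn is `C[N:7]1[CH:4]=[C:6](C2CCC2)[C:3](=O)[C:8]1=[O:9]>>C/[N:7]=[CH:4]/[C:6](C1CCC1)=[C:3]=O.[C-:8]#[O+:9]`. As drawn, from left to right, this step is a loss of carbon monoxide from a pyrrole-2,3-dione to an imidoylketene. In this drawing, N7-C8 and C8-C3 break, and C8 leaves with O9 as carbon monoxide. N7-C4 rises to a double bond, C3-C6 rises to a double bond, and C6-C4 drops to a single bond.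

The forecaster pictured both ring bonds of C8 breaking in one concerted motion. It reasoned that C8-C3 was weak since it joined two carbonyl carbons. It also reasoned that the lone pair on N7 could push electron density toward the departing C8. The forecaster thought that N7-C8 had amide character and was strong. It argued that losing two bonds at one carbon would require distortion. For the overall balance, the forecaster reasoned that two single bonds would be lost. It expected the new ketene bond, the imine double bond and the triple bond of carbon monoxide to compensate for them. It concluded that the electronic energy change would be somewhat uphill.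

For the energies, the level is ωB97M-V/def2-TZVP//B3LYP-D3(BJ)/def2-SVP in the gas phase, the energies are given in electronic energy and a barrier is counted from the reactant at its lowest located minimum, unless something else is named. The calculation gives a 44.9 kcal/mol barrier in electronic energy above the reactant at its lowest located minimum at ωB97M-V/def2-TZVP//B3LYP-D3(BJ)/def2-SVP in the gas phase. The blind forecast of 35.0 kcal/mol for the barrier in electronic energy above the reactant at its lowest located minimum at ωB97M-V/def2-TZVP//B3LYP-D3(BJ)/def2-SVP in the gas phase proved 9.9 kcal/mol too low.

A second count begins where the path itself begins, and it comes to a 44.5 kcal/mol barrier in electronic energy above the minimum at the reactant end of the path at ωB97M-V/def2-TZVP//B3LYP-D3(BJ)/def2-SVP in the gas phase.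

The same geometries carry other levels too, and the barrier in electronic energy above the reactant at its lowest located minimum in the gas phase, always with the saddle point and the minima on both sides as optimised at B3LYP-D3(BJ)/def2-SVP, comes to 46.6 kcal/mol at B3LYP-D3(BJ)/def2-SVP, 41.1 kcal/mol at B3LYP-D3(BJ)/def2-TZVP, 44.6 kcal/mol at M06-2X/6-311+G(d,p), 49.1 kcal/mol at PBE0-D3(BJ)/def2-TZVP and 44.9 kcal/mol at ωB97M-V/def2-TZVP. Taken one by one, in electronic energy in the gas phase, the change from B3LYP-D3(BJ)/def2-SVP to B3LYP-D3(BJ)/def2-TZVP//B3LYP-D3(BJ)/def2-SVP lowers the barrier, counted from the reactant at its lowest located minimum, by 5.5 kcal/mol. Next, in electronic energy in the gas phase, the change from B3LYP-D3(BJ)/def2-SVP to M06-2X/6-311+G(d,p)//B3LYP-D3(BJ)/def2-SVP lowers the barrier, counted from the reactant at its lowest located minimum, by 2.0 kcal/mol, and in electronic energy in the gas phase, the change from B3LYP-D3(BJ)/def2-SVP to PBE0-D3(BJ)/def2-TZVP//B3LYP-D3(BJ)/def2-SVP raises the barrier, counted from the reactant at its lowest located minimum, by 2.5 kcal/mol.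

Continuum solvent comes last. Going from the gas phase to a conductor-like polarizable continuum model of toluene at B3LYP-D3(BJ)/def2-SVP, in electronic energy, raises the barrier, counted from the reactant at its lowest located minimum, by 2.5 kcal/mol, and going from the gas phase to the SMD (solvation model based on density) continuum model of toluene at B3LYP-D3(BJ)/def2-SVP, in electronic energy, raises the barrier, counted from the reactant at its lowest located minimum, by 3.9 kcal/mol. In the same way, going from the gas phase to a conductor-like polarizable continuum model of acetonitrile at B3LYP-D3(BJ)/def2-SVP, in electronic energy, raises the barrier, counted from the reactant at its lowest located minimum, by 4.7 kcal/mol, and going from the gas phase to the SMD (solvation model based on density) continuum model of acetonitrile at B3LYP-D3(BJ)/def2-SVP, in electronic energy, raises the barrier, counted from the reactant at its lowest located minimum, by 6.1 kcal/mol.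

The step ends on a reaction energy that comes to 28.5 kcal/mol in electronic energy between the minima at the two ends of the path at ωB97M-V/def2-TZVP//B3LYP-D3(BJ)/def2-SVP in the gas phase. A further count shows a reaction energy that comes to 36.6 kcal/mol in electronic energy between the minima at the two ends of the path at B3LYP-D3(BJ)/def2-SVP in the gas phase. The balance of the step also includes a reaction energy that comes to 29.3 kcal/mol in electronic energy between the separate, relaxed molecules of the two sides at ωB97M-V/def2-TZVP//B3LYP-D3(BJ)/def2-SVP in the gas phase. The blind forecast of 8.0 kcal/mol for the reaction energy in electronic energy between the separate, relaxed molecules of the two sides at ωB97M-V/def2-TZVP//B3LYP-D3(BJ)/def2-SVP in the gas phase proved 21.3 kcal/mol too low.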